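Start with what is drawn. In `CC(=O)[CH:1]=[N+:6]=[N-:7]` the carbon C1 carries an acetyl group and one hydrogen, and it is joined through N6 to the end nitrogen N7. In `CC/[CH:4]=[CH:9]/C=O` the double bond C4-C9 has an ethyl group on C4 and a formyl group on C9, on opposite sides.

Which bonds must change? C1-C4 forms and N7-C9 forms, while C4-C9 and C1-N6 each drop to a single bond. The product `CC[C@@H:4]1[C@H:1](C(C)=O)[N:6]=[N:7][C@H:9]1C=O` is a ring of five atoms in which the acetyl, ethyl and formyl groups stand on three neighbouring carbons.

How high should the climb be? The forecaster reasoned that the acetyl group on C1 pulls electron density away and leaves the diazo carbon a poorer nucleophile. It reasoned that the ethyl group on C4 gets in the way of the incoming C1 and should make that carbon a weaker electrophile. With a withdrawing group on each partner, the forecaster expected a mismatched orbital interaction and a barrier above that of the simplest case of this kind.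

How much energy should come out? The forecaster thought that trading two pi bonds for two sigma bonds should release energy. It expected the release to be tempered, since the acyl diazo partner would be stabilised by conjugation and the formyl group would give up its conjugation with the alkene.

Any energy needs its convention stated beforehand: the level is ωB97M-V/def2-TZVP//B3LYP-D3(BJ)/def2-SVP in the gas phase and the energies are given in electronic energy, unless something else is named; a barrier is counted from the separated molecules.

For the saddle point, whose reacting atoms form a ring of five atoms, the calculation finds a barrier in electronic energy above the separated molecules at ωB97M-V/def2-TZVP//B3LYP-D3(BJ)/def2-SVP in the gas phase that comes to 16.1 kcal/mol. On the height of this saddle point, the blind forecast of 17.0 kcal/mol for the barrier in electronic energy above the separated molecules at ωB97M-V/def2-TZVP//B3LYP-D3(BJ)/def2-SVP in the gas phase came out 0.9 kcal/mol too high, which counts as a hit.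

For the whole step the computed result is a -25.7 kcal/mol reaction energy in electronic energy between the separate, relaxed molecules of the two sides at ωB97M-V/def2-TZVP//B3LYP-D3(BJ)/def2-SVP in the gas phase. The blind forecast of -27.0 kcal/mol for the reaction energy in electronic energy between the separate, relaxed molecules of the two sides at ωB97M-V/def2-TZVP//B3LYP-D3(BJ)/def2-SVP in the gas phase came out 1.3 kcal/mol too low, which counts as a hit.

What becomes of the same saddle point in other kinds of energy? Zero-point energy is the vibrational energy that a molecule keeps even in its lowest vibrational state. In the calculation, going from electronic energy to electronic energy with zero-point energy at B3LYP-D3(BJ)/def2-SVP in the gas phase raises the barrier, counted from the separated molecules, by 1.4 kcal/mol. One step on, going from electronic energy to enthalpy at B3LYP-D3(BJ)/def2-SVP in the gas phase moves the barrier, counted from the separated molecules, by 0.8 kcal/mol, which counts as about the same.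

Free energy comes next, and here the optimised structures and their frequencies lead to a barrier in free energy (harmonic, 1 atm) above the separated molecules at ωB97M-V/def2-TZVP//B3LYP-D3(BJ)/def2-SVP in the gas phase that comes to 30.2 kcal/mol. With the other treatment of the low modes the result is a barrier in free energy (low modes after Grimme, 1 atm) above the separated molecules at ωB97M-V/def2-TZVP//B3LYP-D3(BJ)/def2-SVP in the gas phase that comes to 31.0 kcal/mol.

What remains is the standard state, and with it the saddle point has a barrier in free energy (harmonic, 1 M) above the separated molecules at ωB97M-V/def2-TZVP//B3LYP-D3(BJ)/def2-SVP in the gas phase that comes to 28.3 kcal/mol.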